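In `C/[N:3]=[CH:2]/[CH:4]=[C:9](/C1CCC1)[O:8][C:6](C)=O>>C[N:3](/[CH:2]=[CH:4]\[C:9](C1CCC1)=[O:8])[C:6](C)=O`, the bond N3-C6 has to be made and the bond O8-C6 has to be broken. As drawn, from left to right, this step is a 1,5-shift of an acyl group from oxygen to nitrogen. The reactant is one neutral molecule, and no atom of either drawn structure carries a formal charge. N3 carries a methyl group and is doubly bonded to C2, which gives an imine unit. C2 bears one hydrogen and is singly bonded to C4, which also bears one hydrogen. C4 is doubly bonded to C9, so the two double bonds of the chain are separated by the single bond C2-C4. C9 carries a cyclobutyl group and O8. The ring of that group has four carbon atoms, and none of its bonds changes. O8 is singly bonded to C9 and to C6, so the reactant is an enol acetate at this end of the chain. C6 is the acetyl carbon: it bears a methyl group and an unlabelled carbonyl oxygen, and both stay on it throughout. The count of the shift runs along the chain O8, C9, C4, C2, N3, with O8 as atom one and N3 as atom five. The acetyl group leaves O8 and is bound at N3, and four further bonds of the chain change their order. N3-C2 drops to a single bond. C2-C4 rises to a double bond. C4-C9 drops to a single bond. C9-O8 rises to a double bond. What is new in the product is an amide at N3 and a ketone at C9, joined through the double bond between C2 and C4. B3LYP-D3(BJ)/def2-SVP for energies, geometries and harmonic frequencies alike, an ideal gas at 298.15 K and 1 atm; in this class one molecule passes through the saddle point, and barriers count from the reactant at its lowest located minimum. Added here are the changes in zero-point energy and thermal enthalpy and the entropy term, which is minus the temperature times the change in entropy. A correction of +1.4 kcal/mol leads from 8.7 kcal/mol in electronic energy to 10.1 kcal/mol in free energy. The entropy term alone comes to +2.2 kcal/mol: a single molecule keeps its translation and nearly all its rotation on the way to the saddle point. Over 96 counted reactions of the class: a median of +2.0 kcal/mol, +1.2 kcal/mol to +2.5 kcal/mol for four in five; here it lies inside that range. What to try on a further reaction of the class: add 2.0 kcal/mol, allow a margin of 0.8 kcal/mol; at least four cases in five stayed inside that. This reaction's own sum, 10.7 kcal/mol, misses the computed 10.1 kcal/mol by 0.6 kcal/mol: inside the margin.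

How often such an estimate holds was counted on some computed cases of the class; for further cases it may hold less often.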